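`CC(=O)/[CH:2]=[N+:5](/C)[O-:6].O=[N+]([O-])[CH:7]=[CH2:1]>>CC(=O)[C@@H:2]1[N:5](C)[O:6][CH2:1][C@@H:7]1[N+](=O)[O-]`

`CC(=O)/[CH:2]=[N+:5](/C)[O-:6].N#CC[CH:7]=[CH2:1]>>CC(=O)[C@@H:2]1[N:5](C)[O:6][CH2:1][C@@H:7]1CC#N`

The two reactions drawn here belong to one class: read from left to right, each is a 1,3-dipolar cycloaddition of a nitrone to an alkene.

The single change between the two structures lies on C7 of the alkene: the nitro member carries a nitro group there, and the cyanomethyl member carries a cyanomethyl group, in which a methylene links C7 to a cyano group. This varied group sits directly on an atom that gains a bond. The other alkene carbon, C1, is a bare methylene end in both members. The nitrone is one molecule throughout: C2 is double-bonded to N5 and carries an acetyl group, while N5 carries a methyl group and O6, with a formal positive charge on N5 and a formal negative charge on O6. In both members two bonds form, C2-C7 and O6-C1, and no bond breaks as drawn. C2-N5 drops to a single bond, and so does C7-C1. N5-O6 is drawn as a single bond on both sides. Each product is a saturated five-membered ring running through C2, N5, O6, C1 and C7, with the acetyl group on C2 and the methyl group on N5, which is now neutral. The product of the nitro member bears its nitro group on C7, and the product of the cyanomethyl member bears its cyanomethyl group on that same atom.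

One set of geometries, from B3LYP-D3(BJ)/def2-SVP, serves both kinds of energy, and the harmonic frequencies come from there too; both members' barriers are counted from the separated molecules; the level and the medium stay the same throughout: B3LYP-D3(BJ)/def2-SVP, in the gas phase; no lower barrier is named where the two lie within 1.0 kcal/mol; 298.15 K and 1 atm, ideal gas, are the conditions of the free energies; at the saddle point the two molecules move as one: of two molecules' translation and rotation only one molecule's is left, and the free energy counts that loss where the electronic energy does not. The members are compared by their exo transition states, and the endo ones are left out.

In electronic energy the calculation gives 5.8 kcal/mol for the nitro member and 9.6 kcal/mol for the cyanomethyl member, a gap of 3.8 kcal/mol with the nitro member as the lower.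

In free energy the barrier is 20.6 kcal/mol for the nitro member and 24.3 kcal/mol for the cyanomethyl member: the two lie 3.7 kcal/mol apart, and the nitro member has the lower barrier.

Between electronic energy and free energy the two barriers move by +14.8 kcal/mol (the nitro member) and +14.7 kcal/mol (the cyanomethyl member); the gap between the two, counted as the cyanomethyl member's barrier less the nitro member's, changes from +3.8 kcal/mol to +3.7 kcal/mol, by 0.1 kcal/mol.

Over 161 counted pairs, made of 208 reactions of this class, the sizes of the moves have these medians: 14.5 kcal/mol for a barrier, 0.5 kcal/mol for a gap; for eight of ten gaps the move is 0.8 kcal/mol or less; 97 of the pairs have a gap that is called in electronic energy: in free energy the order is kept in 80 of these, turned round in none and too close to call in 17; this pair is among those counted.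

With a further pair of the class in view, carry the gap over from electronic energy to free energy unchanged and allow 0.8 kcal/mol, which covers eight cases of ten; the barriers themselves move at least twice as far: 14.5 kcal/mol in the median against 0.5 kcal/mol; what is counted is what the change of the kind of energy does to a pair's gap, not the error of the harmonic treatment.

Worked on this pair: a move of 0.1 kcal/mol, within the allowance of 0.8 kcal/mol; the order of the two holds, with the nitro member the lower in electronic energy as in free energy.

How often such an estimate holds was counted on some computed cases of the class; for further cases it may hold less often.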